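The reaction as drawn, `CC(=O)[C:9]([CH:4]=[CH2:5])=[N+:1]=[N-:7]>>CC(=O)[C:9]1=[CH:4][CH2:5][N:7]=[N:1]1`, starts from a carbon, C9, that carries three groups: an acetyl group, a vinyl group whose inner carbon is C4 and whose methylene end is C5, and a diazo unit in which N1 is bonded to C9 and N7 is the outer nitrogen. As drawn, from left to right, this step is a 1,5-electrocyclisation of a vinyldiazo compound to a 3H-pyrazole. The reactant is open-chain and holds no ring. C9 bears no hydrogen, C4 bears one and C5 bears two. Its formal charges both lie in the diazo unit, plus on N1 and minus on N7, and the molecule as a whole is neutral. The reacting atoms form an unbranched run of five, C5, C4, C9, N1, N7, with C5 and N7 at its two ends. One new bond joins those ends: C5-N7 forms. No bond of the run breaks. C5-C4 drops to a single bond, and C4-C9 rises to a double bond. The bond from the diazo carbon to the inner nitrogen is drawn double in the reactant and single in the product, while N1 and N7 are joined by a bond drawn double in both structures. The carbonyl and methyl of the acetyl group stay as they are. What is new in the product is a five-membered ring of C9, C4, C5, N7 and N1, and the formal charges are gone: C5 bears two hydrogens and N7, C4 bears one hydrogen, C9 bears the acetyl group outside the ring, and neither nitrogen carries a hydrogen. Both barriers are electronic energies in the gas phase, counted from the reactant at its lowest located minimum, on geometries from B3LYP-D3(BJ)/def2-SVP. Between B3LYP-D3(BJ)/def2-SVP and ωB97M-V/def2-TZVP this step's barrier moves by -0.2 kcal/mol: from 28.2 kcal/mol to 28.0 kcal/mol. The 54 steps of its class computed alike show +0.5 kcal/mol in the median for that change, eight of ten between -0.5 kcal/mol and +1.0 kcal/mol: this step lies inside that span. The class's median move, +0.5 kcal/mol, is small: what counts on a next step of this class computed alike is the allowance: the barrier at B3LYP-D3(BJ)/def2-SVP with the median added came within 1.0 kcal/mol of the barrier at ωB97M-V/def2-TZVP in eight of ten or more of these steps. On this step itself 28.2 kcal/mol with the median added gives 28.7 kcal/mol, 0.7 kcal/mol from the 28.0 kcal/mol at ωB97M-V/def2-TZVP: within that allowance.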